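`C[S@@:4](=[O:5])[C@@:3]1(C#N)CCCC[CH2:6]1`

The reactant is a six-membered carbon ring. One ring carbon, C3, bears a cyano group and also the sulfur S4 of a methylsulfinyl group, whose oxygen is O5. C3 holds no hydrogen of its own. The ring carbon next to it, C6, is a methylene carbon that holds H6.

The step as drawn runs `C[S@@:4](=[O:5])[C@@:3]1(C#N)CCCC[CH2:6]1>>C[S:4][OH:5].N#C[C:3]1=[CH:6]CCCC1`. The step drawn here, read from left to right, is a sulfoxide syn elimination. Reading the two sides, the bond H6-O5 forms, and H6-C6 and C3-S4 break. S4-O5 drops to a single bond, and C6-C3 rises to a double bond in the ring of `N#C[C:3]1=[CH:6]CCCC1`, with the cyano group still on C3. S4 departs in `C[S:4][OH:5]`, carrying O5 and H6.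

The forecaster reasoned that the carbon-sulfur bond at the quaternary C3 would be weak. It expected the cyano group to lower the barrier by polarizing that bond and stabilizing the incipient alkene. The forecaster judged the bonds lost and gained to be roughly balanced in electronic energy. It expected conjugation of the new double bond with the cyano group to tip that balance toward the products.

Two questions remain: how high the saddle point stands, and where the step ends. A barrier needs a convention before it can be quoted. Unless the sentence names something else, read every energy as electronic energy at ωB97M-V/def2-TZVP on geometries from B3LYP-D3(BJ)/def2-SVP in the gas phase and every barrier as measured from the reactant at its lowest located minimum. The calculation gives a 37.2 kcal/mol barrier above the reactant at its lowest located minimum, in electronic energy at ωB97M-V/def2-TZVP//B3LYP-D3(BJ)/def2-SVP in the gas phase. The blind forecast of 24.0 kcal/mol for the barrier in electronic energy above the reactant at its lowest located minimum at ωB97M-V/def2-TZVP//B3LYP-D3(BJ)/def2-SVP in the gas phase turned out 13.2 kcal/mol too low.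

That figure is the bare electronic one. The same saddle point can also be quoted in other kinds of energy, and each of these describes one and the same structure. Next comes a 33.4 kcal/mol barrier above the reactant at its lowest located minimum, in electronic energy with zero-point energy at ωB97M-V/def2-TZVP//B3LYP-D3(BJ)/def2-SVP in the gas phase. Enthalpy enters with a 33.5 kcal/mol barrier above the reactant at its lowest located minimum, in enthalpy at ωB97M-V/def2-TZVP//B3LYP-D3(BJ)/def2-SVP in the gas phase. The harmonic treatment of vibrations yields a 33.0 kcal/mol barrier above the reactant at its lowest located minimum, in free energy (harmonic, 1 atm) at ωB97M-V/def2-TZVP//B3LYP-D3(BJ)/def2-SVP in the gas phase. A separate treatment of the low modes yields a 33.1 kcal/mol barrier above the reactant at its lowest located minimum, in free energy (low modes after Grimme, 1 atm) at ωB97M-V/def2-TZVP//B3LYP-D3(BJ)/def2-SVP in the gas phase.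

The standard state of a free energy of dissolved species is the reference concentration at which each species is taken to stand. On that footing the harmonic treatment yields a 33.0 kcal/mol barrier above the reactant at its lowest located minimum, in free energy (harmonic, 1 M) at ωB97M-V/def2-TZVP//B3LYP-D3(BJ)/def2-SVP in the gas phase. The separate treatment of the low modes on the same footing yields a 33.1 kcal/mol barrier above the reactant at its lowest located minimum, in free energy (low modes after Grimme, 1 M) at ωB97M-V/def2-TZVP//B3LYP-D3(BJ)/def2-SVP in the gas phase.

Every barrier so far starts from the reactant at its lowest located minimum. The minimum at the reactant end of the path is a starting point of its own, and counting from there the calculation arrives at a 31.5 kcal/mol barrier above the minimum at the reactant end of the path, in electronic energy at ωB97M-V/def2-TZVP//B3LYP-D3(BJ)/def2-SVP in the gas phase.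

Last comes the place where the step leads. The path carries a reaction energy of 3.2 kcal/mol between the minima at the two ends of the path, in electronic energy at ωB97M-V/def2-TZVP//B3LYP-D3(BJ)/def2-SVP in the gas phase. The path also carries a reaction energy of -6.3 kcal/mol between the minima at the two ends of the path, in electronic energy at B3LYP-D3(BJ)/def2-SVP in the gas phase. Separation brings a reaction energy of 15.4 kcal/mol between the separate, relaxed molecules of the two sides, in electronic energy at ωB97M-V/def2-TZVP//B3LYP-D3(BJ)/def2-SVP in the gas phase. The blind forecast of -4.0 kcal/mol for the reaction energy in electronic energy between the separate, relaxed molecules of the two sides at ωB97M-V/def2-TZVP//B3LYP-D3(BJ)/def2-SVP in the gas phase turned out 19.4 kcal/mol too low.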